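How far apart do the two computed barriers of this step lie, and what should I allow for on a next step like it?

Begin with the groups drawn on the reacting atoms: `C[C:2](=[S:5])[O:1][c:7]1cccc(-c2ccc(Cl)cc2)c1>>C[C:2]([S:5][c:7]1cccc(-c2ccc(Cl)cc2)c1)=[O:1]`. The step drawn here, read from left to right, is a 1,3 shift of an aryl group from oxygen to sulfur in O-aryl thiono compounds.

In the reactant, `C[C:2](=[S:5])[O:1][c:7]1cccc(-c2ccc(Cl)cc2)c1`, C2 carries a methyl group, a double bond to S5 and a single bond to O1. S5 is bonded to C2 alone. O1 links C2 to C7 and bears nothing else. C7 is a carbon of a benzene ring, and each of its two ring neighbours bears a hydrogen. Beyond one of those neighbours stands the ring carbon that carries a second benzene ring, which places that ring meta to C7. The second ring has a chlorine para to its link. The reactant is an aryl thionoacetate, an isomer of the product.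

At C7, C7-S5 forms and C7-O1 breaks. On the acetyl carbon, O1-C2 rises to a double bond and C2-S5 drops to a single bond. The product, `C[C:2](=[O:1])[S:5][c:7]1cccc(-c2ccc(Cl)cc2)c1`, is an aryl thioacetate: S5 now links C7 to C2, and O1 is bonded to C2 alone.

Gas phase, electronic energies, barriers from the reactant at its lowest located minimum; the geometries come from B3LYP-D3(BJ)/def2-SVP. This step's barrier reads 41.9 kcal/mol at B3LYP-D3(BJ)/def2-SVP and 43.6 kcal/mol at ωB97M-V/def2-TZVP, a move by +1.7 kcal/mol. Eight of ten of the 253 steps of its class computed alike show a move between +1.0 kcal/mol and +2.2 kcal/mol, with a median of +1.6 kcal/mol: this step lies inside that span. Take the barrier at B3LYP-D3(BJ)/def2-SVP of a next step computed alike and add the median of its class; the barrier at ωB97M-V/def2-TZVP should lie within 0.6 kcal/mol of that: among the steps counted the allowance covered eight of ten or more. With no median added, this step's two barriers, 41.9 kcal/mol and 43.6 kcal/mol, are 1.7 kcal/mol apart; the median puts the sum at 43.5 kcal/mol, a distance of 0.1 kcal/mol: within the allowance. The 253 steps counted include this step.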